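A forecaster working from the structures alone could see the atoms of the reactant and the product, the bonds that change, the level and the medium, and none of the calculated numbers. The reaction as drawn is `CC[S@:6](=O)[O:5][CH2:9][C:2]#[C:8]c1c(F)c(F)c(F)c(F)c1F>>CC[S@:6](=O)(=[O:5])[C:8](c1c(F)c(F)c(F)c(F)c1F)=[C:2]=[CH2:9]`. The step drawn here, read from left to right, is a [2,3] rearrangement of a propargyl sulfinate to an allenyl sulfone.

In the reactant, S6 carries an ethyl group, a doubly bonded oxygen and the ester oxygen O5. O5 is joined to the methylene carbon C9, C9 to the alkyne carbon C2, and C2 by a triple bond to C8, which bears the pentafluorophenyl ring. In the product, S6 is a sulfone sulfur attached to C8, and C8, C2 and C9 make up the allene, with a terminal methylene at C9. The drawing demands two events: C8-S6 forms and C9-O5 breaks. Along with these, C8-C2 drops to a double bond, C2-C9 rises to a double bond and O5-S6 rises to a double bond. S6, O5, C9, C2 and C8 are the atoms of the reacting ring, which has five members.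

The forecaster pictured a single concerted shift of electrons around this ring, with no charged intermediate. It reasoned that the sulfur lone pair would swing onto C8 as C9-O5 stretched. It expected the pentafluorophenyl group to draw electron density from the alkyne and mistakenly took this to make C8 a welcome landing site for that lone pair, whereas an acceptor ring on C8 makes the far carbon, C2, the more electrophilic one. The forecaster reasoned that trading a weak carbon-oxygen bond for a strong carbon-sulfur bond and a sulfone should supply a driving force. The forecaster concluded that the transition state would be central, with C9-O5 stretched beyond a normal single bond and C8-S6 still long. It guessed one figure for the barrier and one distance for each of these two bonds.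

The calculation takes up the barrier next. Barriers are counted from the minimum at the reactant end of the path; unless something else is named they are given in electronic energy, in the gas phase, at ωB97M-V/def2-TZVP//B3LYP-D3(BJ)/def2-SVP. Across the functionals and basis sets, the barrier in electronic energy above the minimum at the reactant end of the path in the gas phase, always with the saddle point and the minima on both sides as optimised at B3LYP-D3(BJ)/def2-SVP, comes to 32.4 kcal/mol at B3LYP-D3(BJ)/def2-SVP, 26.3 kcal/mol at B3LYP-D3(BJ)/def2-TZVP, 28.3 kcal/mol at PBE0-D3(BJ)/def2-SVP, 31.9 kcal/mol at ωB97X-D/6-311+G(d,p) and 25.7 kcal/mol at ωB97M-V/def2-TZVP. The blind forecast of 26.0 kcal/mol for the barrier in electronic energy above the minimum at the reactant end of the path at ωB97M-V/def2-TZVP//B3LYP-D3(BJ)/def2-SVP in the gas phase was 0.3 kcal/mol too high, which counts as a hit. The step as a whole carries a reaction energy of -12.2 kcal/mol in electronic energy between the minima at the two ends of the path at ωB97M-V/def2-TZVP//B3LYP-D3(BJ)/def2-SVP in the gas phase. Continuum media enter next: going from the gas phase to the SMD (solvation model based on density) continuum model of acetonitrile at B3LYP-D3(BJ)/def2-SVP, in electronic energy, lowers the barrier, counted from the reactant at its lowest located minimum, by 3.2 kcal/mol, and going from the gas phase to the SMD (solvation model based on density) continuum model of toluene at B3LYP-D3(BJ)/def2-SVP, in electronic energy, lowers the barrier, counted from the reactant at its lowest located minimum, by 1.1 kcal/mol.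

The geometry of the saddle point comes now. The breaking bond has C9-O5 at 1.42 Å at the reactant end of the path and C9-O5 at 1.65 Å at the transition state. The forecast of 2.05 Å for C9-O5 was 0.40 Å too long. For the forming bond, the path offers C8-S6 at 1.83 Å at the product end of the path and C8-S6 at 1.92 Å at the transition state. The forecast of 2.35 Å for C8-S6 was 0.43 Å too long.

The electronic description of that structure rests on one convention: charges are IAO charges and bond orders are Wiberg bond orders in the IAO basis, at B3LYP-D3(BJ)/def2-SVP. The two bonds named in the drawing show a C8-S6 bond order of 0.63 at the transition state and a C9-O5 bond order of 0.64. Around the rest of the ring, the optimised structure has a C2-C9 bond order of 1.28, a C8-C2 bond order of 1.93 and an O5-S6 bond order of 0.88. The sulfur atom enters as S6 with a charge of 1.22 e at the reactant end of the path and appears as S6 with a charge of 1.68 e at the transition state. The oxygen atom enters as O5 with a charge of -0.56 e at the reactant end of the path and appears as O5 with a charge of -0.66 e at the transition state.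

How far have the two bonds come? C8-S6 stands at 92% of its change in bond order, and C9-O5 stands at 32% of its change in bond order. The two forming and breaking bonds have made 62% of their change in bond order on average. The blind forecast that the transition state would be central does not hold: this is a late transition state.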